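What can be worked out about this radical step from its structures alone, and how does that compare with the calculation?

Let us begin with what the forecaster could see, and what it could not. It had the structures, the bonds that change, the level, the medium and the question, and it saw no number of the calculation. So look at the reaction as it was drawn: `COc1cc(cc(c1OC)OC)[C:8](=[CH2:6])/[CH:4]=[CH:2]/c1cc(N)c(cc1)OC.C[C:9](C)C>>COc1c(OC)cc([C:8](/[CH:4]=[CH:2]/c2cc(c(cc2)OC)N)[CH2:6][C:9](C)(C)C)cc1OC`

The change drawn is an attack of a carbon radical at the methylene end of a vinyl arene.

Read the substrate atom by atom. C6 is the methylene carbon, double-bonded to C8. C8 carries the trimethoxyphenyl ring and is joined to C4. C4 is double-bonded to C2, and C2 carries the ring with the methoxy and amino groups. C9 is the radical carbon of the tert-butyl radical. In the product C6-C9 forms, C6-C8 turns into a single bond, and the unpaired electron is drawn on C8.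

Now follow the forecaster's thinking. The forecaster reasoned that attack at C6 would put the unpaired electron on C8. It reasoned that this radical would be tertiary and delocalized into both the trimethoxyphenyl ring and the styryl unit. The forecaster judged both partners to be electron-rich and thought polar help would be weak. It concluded that a low barrier would have to come mainly from the stabilized product radical. The forecaster reasoned that the soft motions of the two partners should stiffen at the transition state. That stiffening was expected to add to the free energy. For the geometry, the forecaster pictured an early transition state with a long forming bond. It expected C6-C9 to be somewhat longer than for small radicals adding to simple alkenes.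

Let us turn to the calculation, and take the energies next. For everything below, barriers count from the complex of both partners, in gas-phase free energy (low modes treated after Grimme, 298 K, 1 atm).

Both energies and geometries were obtained with OrbMol v2, a neural network potential.

Across the whole step the computation shows a -30.5 kcal/mol reaction energy, from start to end of the path. For the climb, it reports a 5.1 kcal/mol barrier. The blind forecast of 7.0 kcal/mol for the barrier came out 1.9 kcal/mol too high. The barrier starts from one conformer and arrangement of the partners, and a lower one is not ruled out.

Now the geometry, one bond at a time. The drawn double bond of the methylene group has C6-C8 of length 1.34 Å in the path's first minimum, C6-C8 measuring 1.36 Å at the saddle point and C6-C8 measuring 1.50 Å in the path's last minimum. Its neighbour on the chain shows C8-C4 at 1.47 Å at the path's reactant end, C8-C4 measuring 1.46 Å at the transition state and C8-C4 measuring 1.38 Å at the product end. The double bond next to the aminomethoxyphenyl ring shows C4-C2 measuring 1.33 Å at the reactant end, C4-C2 measuring 1.34 Å at the saddle point and C4-C2 measuring 1.39 Å at the end of the path.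

That leaves the new bond. This bond comes to C6-C9 measuring 1.55 Å at the product end of the path. The same pair of atoms gives C6-C9 of length 2.41 Å in the transition structure. The guess of 2.35 Å for C6-C9 turned out 0.06 Å too short. The potential approximates ωB97M-V in def2-TZVPD.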